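How far does the barrier of `C[C:7](=[CH2:1])[CH-:2][N+:3]#[C:8]c1ccc([N+](=O)[O-])cc1>>C[C:7]1=[CH:2][N:3]=[C:8](c2ccc([N+](=O)[O-])cc2)[CH2:1]1` move between two kinds of calculation, and what does that say for a next step of its class?

The bond that has to be made is C8-C1, from the carbon at the end of the triple bond to the methylene end of the chain, and as drawn no bond breaks. As drawn, from left to right, this step is a 1,5-electrocyclisation of a C-vinyl nitrile ylide. The reactant, `[CH2:1]=[C:7](C)[CH-:2][N+:3]#[C:8]c1ccc([N+](=O)[O-])cc1`, is an open chain, and we can read it from that methylene end. C1 carries two hydrogens and is joined by a double bond to C7. C7 carries a methyl group and is singly bonded to C2. C2 bears one hydrogen and the formal negative charge, and it is bonded to N3, which bears the formal positive charge. N3 is joined to C8 by a triple bond, and C8 carries a phenyl ring with a nitro group para to C8.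

Now the changes. C8-C1 forms, and a ring closes. C7-C1 drops to a single bond, C2-C7 rises to a double bond, and the triple bond C8-N3 becomes a double bond. The product, `C[C:7]1=[CH:2][N:3]=[C:8](c2ccc([N+](=O)[O-])cc2)[CH2:1]1`, has a new five-membered ring of four carbons and one nitrogen. Neither C2 nor N3 bears a formal charge in it, and C1 is now a ring methylene between C7 and C8.

Barriers from the reactant at its lowest located minimum, in electronic energy, in the gas phase, on geometries optimised at B3LYP-D3(BJ)/def2-SVP. This step's barrier reads 14.5 kcal/mol at B3LYP/def2-SVP and 13.0 kcal/mol at B3LYP-D3(BJ)/def2-SVP, a move by -1.5 kcal/mol. Over 73 steps of the class, computed alike, that change has a median of -0.8 kcal/mol; its middle eight tenths run from -1.5 kcal/mol to -0.2 kcal/mol: this step lies at the lower edge of that span. The barrier at B3LYP/def2-SVP with the class's median added came within 0.7 kcal/mol of the barrier at B3LYP-D3(BJ)/def2-SVP in eight of ten or more of these steps: allow for as much on a next step of the class. Taken as it is, this step's barrier at B3LYP/def2-SVP misses the one at B3LYP-D3(BJ)/def2-SVP by 1.5 kcal/mol; once the median is added the distance is 0.7 kcal/mol (the sum: 13.7 kcal/mol): within the allowance. This step is itself among the 73 steps counted.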